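`C[C:8]#[N+:6][O-:1].C[C:4](c1ncco1)=[S:7]>>C[C:8]1=[N:6][O:1][C@:4](C)(c2ncco2)[S:7]1`

`[CH:8]#[N+:6][O-:1].C[C:4](c1ncco1)=[S:7]>>C[C@@:4]1(c2ncco2)[O:1][N:6]=[CH:8][S:7]1`

Each of the two reactions drawn here, read from left to right, is a 1,3-dipolar cycloaddition of a nitrile oxide to a thiocarbonyl group.

What stays the same in both reactions is the thioketone: C4 is double-bonded to the sulfur S7 and carries a methyl group and an oxazole ring, attached through the ring carbon that lies between the ring nitrogen and the ring oxygen. The oxazole ring has no bond change drawn in it. The other partner in each case is a nitrile oxide, a three-atom chain with a triple bond C8-N6, a positive charge on N6 and a negative charge on O1. Two bonds form, the same two in the methyl member and the hydrogen member: C8-S7 and O1-C4. C8-N6 drops to a double bond and S7-C4 drops to a single bond; as drawn, no bond breaks outright. The one group changed is on C8: the methyl member has a methyl group there, the hydrogen member a plain hydrogen. That group sits directly on a reacting atom, the carbon that takes the new bond to S7. Each product is a neutral five-membered ring running C8, N6, O1, C4, S7, with the oxazole ring and the methyl group on C4 and the varied group on C8.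

All barriers here are electronic energies in the gas phase; for either member a barrier is the height above the separated molecules; a gap is called only where it is larger than 1.0 kcal/mol; the energies at both levels rest on the geometries optimised at B3LYP-D3(BJ)/def2-SVP.

For the methyl member the barrier at M06-2X/def2-TZVP is 6.1 kcal/mol, for the hydrogen member it is 7.8 kcal/mol; between the two lies a gap of 1.7 kcal/mol, the methyl member being the lower.

At ωB97M-V/def2-TZVP one finds a barrier of 3.3 kcal/mol for the methyl member and of 5.9 kcal/mol for the hydrogen member; between the two lies a gap of 2.6 kcal/mol, the methyl member being the lower.

Set against M06-2X/def2-TZVP, ωB97M-V/def2-TZVP moves the methyl member's barrier by -2.8 kcal/mol and the hydrogen member's by -1.9 kcal/mol; the gap, the hydrogen member's barrier less the methyl member's, goes from +1.7 kcal/mol to +2.6 kcal/mol: a move of 0.9 kcal/mol.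

For the 50 pairs counted in this class, which 46 reactions make up, by size, the median move is 2.2 kcal/mol for a barrier and 0.3 kcal/mol for a gap, and eight gaps of ten move by 0.7 kcal/mol or less; among the 31 pairs with a called gap at M06-2X/def2-TZVP the order is the same at ωB97M-V/def2-TZVP for 31, the other way round for none and too close to call for none; this pair is among those counted.

Where a further pair of the class comes in, the gap at ωB97M-V/def2-TZVP is usually found within 0.7 kcal/mol of the gap at M06-2X/def2-TZVP; a barrier by itself moves by 2.2 kcal/mol in the median, at least twice as far as a gap (0.3 kcal/mol); these numbers are on the change of level alone, not on how true either level is.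

This pair's gap moves by 0.9 kcal/mol, beyond the allowance of 0.7 kcal/mol; the pair's order holds: the methyl member has the lower barrier at M06-2X/def2-TZVP and at ωB97M-V/def2-TZVP.

How often such an estimate holds was counted on some computed cases of the class; for further cases it may hold less often.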